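The bonds to be made and broken are read from the labels of the reaction `N#C[C:11]1=[C:10](C#N)[C@@:9]2(c3c(F)c(F)c(F)c(F)c3F)[CH:7]=[CH:3][C@@H:4]1[CH2:5][CH2:8]2>>N#C[c:11]1[c:10](C#N)[c:9](-c2c(F)c(F)c(F)c(F)c2F)[cH:7][cH:3][cH:4]1.[CH2:5]=[CH2:8]`. As drawn, from left to right, this step is a retro-Diels-Alder loss of an alkene from a bicyclooctadiene to an arene. Two bonds break, C9-C8 and C4-C5, and no pair of atoms that stands apart in the reactant becomes bonded. The reactant is a bicyclic framework with C9 and C4 as its bridgeheads, and three two-carbon bridges run between them. One bridge is the alkene C10-C11, with a cyano group on each of its carbons; C10 is attached to C9 and C11 to C4. Another bridge is the alkene C3-C7, with a hydrogen on each of its carbons; C7 is attached to C9 and C3 to C4. The remaining bridge is saturated and consists of two methylene groups, C8 on C9 and C5 on C4. C9 carries the pentafluorophenyl group and C4 a hydrogen, and both bridgeheads are stereocentres as drawn. The atoms C9, C10, C11, C4, C3 and C7 make up a six-membered ring that holds both alkenes. The two breaking bonds, C9-C8 and C4-C5, are the ones that tie the saturated bridge to the bridgeheads. Their loss frees C5 and C8 as ethene, `[CH2:5]=[CH2:8]`, in which C5-C8 rises to a double bond. The six-membered ring becomes the benzene ring of `N#C[c:11]1[cH:4][cH:3][cH:7][c:9](-c2c(F)c(F)c(F)c(F)c2F)[c:10]1C#N`: C9-C10, C9-C7, C11-C4 and C4-C3 gain double-bond character, while C10-C11 and C3-C7, drawn as double bonds in the reactant, are now bonds of the arene. Neither C9 nor C4 remains a stereocentre, and C4 keeps its hydrogen.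
Electronic energies in the gas phase, barriers from the reactant at its lowest located minimum; both levels on geometries from B3LYP-D3(BJ)/def2-SVP. This step's barrier reads 32.7 kcal/mol at M06-2X/def2-TZVP and 36.2 kcal/mol at ωB97M-V/def2-TZVP, a move by +3.5 kcal/mol. For that change the class's median is +3.2 kcal/mol over 112 steps computed alike; eight of ten lie between +2.9 kcal/mol and +3.5 kcal/mol; this step lies at the upper edge of that span. A next step of this class computed alike: its barrier at M06-2X/def2-TZVP plus the class's median, give or take 0.3 kcal/mol, is what to expect at ωB97M-V/def2-TZVP: it held in eight of ten or more of these steps. This step's own sum, 35.9 kcal/mol, misses its barrier at ωB97M-V/def2-TZVP by 0.3 kcal/mol: within the allowance; without the median added the miss is 3.5 kcal/mol; this step is one of the 112 steps counted.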